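`C[C@@H]1C(=O)[O:7][CH2:4]1`

Student: What does the choice of calculation do to the barrier of this step, and what should I allow for on a next step like it?

Tutor: Start from the drawing, where the methylene carbon C4 is bonded to the ring oxygen O7 of an ester group: `C[C@@H]1C(=O)[O:7][CH2:4]1>>C[C@@H]1C(=O)[O+:7]=[C-:4]1.[H][H]`. In this step, as in every member of its class, a hydrogen-hydrogen bond forms, two carbon-hydrogen bonds break and a carbon-oxygen single bond becomes a double bond; the members are steps that start from one molecule, all from two public data sets and recomputed here. In the steps of one class the same bonds change and the same ones share an atom; the members have at most 8 non-hydrogen atoms.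

The reactant is a four-membered ring of three carbons and one oxygen, a cyclic ester. C4 carries H4a and H4b, and its carbon neighbour in the ring bears a methyl group and one hydrogen. O7 has the carbonyl carbon as its second neighbour. Both departing hydrogens sit on the one carbon, C4: C4-H4a and C4-H4b break, and H4a-H4b forms as a new bond between them. C4-O7 rises to a double bond. At the saddle point C4, H4a and H4b form a three-membered ring, with O7 outside it. In the product, C4 is a bare carbon with a formal negative charge, O7 carries a formal positive charge, and dihydrogen is a separate molecule.

Counted from the minimum at the reactant end of the path: electronic energies, gas phase, geometries from B3LYP-D3(BJ)/def2-SVP throughout. 97.0 kcal/mol at B3LYP-D3(BJ)/def2-SVP, 99.6 kcal/mol at ωB97M-V/def2-TZVP: this step's barrier moves by +2.6 kcal/mol between the two. Its class, 76 steps computed alike, has a median of +3.7 kcal/mol for that change, with eight of ten from +2.7 kcal/mol to +4.7 kcal/mol: this step lies under the lower end of that span. The barrier at ωB97M-V/def2-TZVP of a next step computed alike is estimated by its barrier at B3LYP-D3(BJ)/def2-SVP with the class's median added, give or take 1.0 kcal/mol: in the class itself that held for eight of ten or more of the steps. This step's own barriers, 97.0 kcal/mol at B3LYP-D3(BJ)/def2-SVP and 99.6 kcal/mol at ωB97M-V/def2-TZVP, differ by 2.6 kcal/mol; with the median added the sum reads 100.7 kcal/mol and misses by 1.1 kcal/mol: outside the allowance. The 76 steps counted include this step.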